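`c12c(C(F)(F)F)cc(nc1sc(C(=O)N)c2/[NH+:9]=[C:8](\C)c1ccc(cc1)F)C1CC1.c1c[cH:7][c:3]([nH:1]1)C.c1cccc(c1)OP(Oc1ccccc1)(=O)[O-]`

The question is how high the barrier of this step is and how long the forming C8-C7 bond is at the saddle point: `c12c(C(F)(F)F)cc(nc1sc(C(=O)N)c2/[NH+:9]=[C:8](\C)c1ccc(cc1)F)C1CC1.c1c[cH:7][c:3]([nH:1]1)C.c1cccc(c1)OP(Oc1ccccc1)(=O)[O-]>>C[C:3]1=[NH+:1]C=C[C@@H:7]1[C@@:8](c1ccc(F)cc1)([NH:9]c1c2c(cc(nc2sc1C(N)=O)C1CC1)C(F)(F)F)C.c1c(OP(Oc2ccccc2)([O-])=O)cccc1`.

The forecaster could see the structures, the bonds that change, the level and the medium; it could see no number of the calculation. The step is an addition of an indole or pyrrole to an iminium ion, with a phosphate beside both.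

In the substrate, C8 carries a methyl group and a fluorophenyl ring and is double-bonded to N9. N9 bears the positive charge, a hydrogen and a fused thiophene and pyridine ring system with carboxamide, cyclopropyl and trifluoromethyl groups. In the pyrrole, N1 is bonded to C3, which carries the methyl group, and C7 is the ring carbon next to C3. The diphenyl phosphate stands on both sides as drawn. One bond forms, C8-C7. C8-N9 falls to a single bond, C7-C3 becomes a single bond, and C3-N1 turns into a double bond.

The forecaster reasoned that the electron-poor ring on N9 would make C8 strongly electrophilic. It expected the new quaternary centre at C8 to raise the barrier. The forecaster reasoned that the phosphate would organise the pair by bridging the hydrogens on N9 and N1, and that it would also stabilise the iminium ion in the reactant and reduce its electrophilicity. The forecaster judged attack at C7 to be less favoured than attack at the free alpha position, but it expected the methyl group to stabilise the cation at C3. The forecaster inferred a moderately late transition state from the loss of the pyrrole ring's aromatic character.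

The origin of energies and coordinates is OrbMol v2 (a neural network potential). Gas-phase free energy (low modes treated after Grimme, 298 K, 1 atm) is meant, counted from the path's first minimum, unless noted; at the reactant end the molecules lie together as one complex.

The step has a barrier that comes to 33.6 kcal/mol. The blind forecast of 14.0 kcal/mol for the barrier lies 19.6 kcal/mol under the calculated value. Next comes a reaction energy that comes to 30.5 kcal/mol between the two end minima, the products lying together as an ion pair. One starting conformer stands behind the barrier.

Now the bonds. The bond orders are Wiberg's, computed with GFN2-xTB. The saddle point shows a C8-C7 bond order of 0.47 at the saddle point and a C8-N9 bond order of 1.24. In the pyrrole ring stand a C7-C3 bond order of 1.20 and a C3-N1 bond order of 1.43.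

For the length of the new bond, the product shows C8-C7 measuring 1.63 Å at the product end of the path, and the saddle point shows C8-C7 of length 1.97 Å at the transition state. The guess of 2.10 Å for C8-C7 is 0.13 Å longer than the calculated value. The potential was fitted to ωB97M-V in def2-TZVPD. The energy of the saddle point was raised by four tenths of a kcal/mol, a correction fitted to DFT on steps of this kind.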